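The forecaster could see the two drawn molecules, the list of bonds that change, and the six reacting atoms; the optimised geometry and every energy stayed out of view. To fix the names, partner A is `C[N:5]=[O:1]`, which bears O1 and N5, and partner B is `C[O:3][N:2](C)[NH2:6]`, which bears N2, O3, H6 and N6. As drawn, O3 leaves N2 and goes to N5, while H6 leaves N6 and goes to O1. At the saddle point the reacting atoms form a ring of six atoms. The products are `CON(C)O` and `[H]/N=N/C`.

From these structures alone, the forecaster pictured a cyclic transfer of two groups within that ring. The forecaster reasoned that the breaking nitrogen-oxygen bond was an intrinsically weak one, and that the lone pair on N6 would help to expel O3. It thought that N5 would accept the incoming oxygen readily. The forecaster argued that the migration of a heavy atom around such a ring should nevertheless cost energy through partial charge separation, and that the barrier should come out neither trivial nor prohibitive. The forecaster reasoned that the new double bond between the two nitrogen atoms should make the step release energy, so the transition state was expected to be not very late. The forecaster concluded that the saddle point would be central. In the forecaster's view N2-O3 should be stretched beyond its single-bond length at that point, and O3-N5 was expected to be still long.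

The geometry is the natural place to begin. In the optimised structures the new bond to the methoxy oxygen appears as O3-N5 measuring 1.97 Å at the transition state, against O3-N5 measuring 1.43 Å at the product end of the path. On this distance, the blind forecast of 1.95 Å for O3-N5 at the transition state came out 0.02 Å too short, which counts as a hit. The bond that releases O3 starts as N2-O3 measuring 1.47 Å at the reactant end of the path, and the saddle point has N2-O3 measuring 2.35 Å at the transition state. The forecast of 1.80 Å for N2-O3 came out 0.55 Å too short. The hydrogen transfer can be read from N6-H6 measuring 1.14 Å and H6-O1 measuring 1.44 Å.

How far each bond has come is a question for the bond orders, and a convention is needed here: by bond order is meant the Wiberg bond order in the IAO basis, by charge the IAO charge, at B3LYP-D3(BJ)/def2-SVP. For the oxygen transfer, N2-O3 has made 80% of its change in bond order at the transition state, whereas O3-N5 has made 47% of its change in bond order. For the hydrogen transfer, N6-H6 has made 33% of its change in bond order and H6-O1 has made 32% of its change in bond order. Over all of them, the four forming and breaking bonds have made 48% of their change in bond order on average. Regarding the place of the saddle point on the path, the blind forecast that the transition state would be central holds: the saddle point is central.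

The motion across the saddle point is described by a single imaginary frequency of 502i cm-1, and within that mode H6-O1 makes up 68% of the stretching of the four forming and breaking bonds in the imaginary mode.

The energies remain. Their convention is stated once: unless something else is named, an energy here is an electronic energy at ωB97M-V/def2-TZVP on geometries from B3LYP-D3(BJ)/def2-SVP in the gas phase, and a barrier is counted from the complex of the two partners. A decomposition counted from the separated molecules is available, in which the 5.2 kcal/mol of electronic energy to distort partner A, the 42.5 kcal/mol of electronic energy to distort partner B and the electronic interaction energy of -32.1 kcal/mol between them add up to the barrier of 15.6 kcal/mol in electronic energy above the separated molecules at B3LYP-D3(BJ)/def2-SVP in the gas phase. Between the two ends of the path the computed profile has a reaction energy in electronic energy between the minima at the two ends of the path at ωB97M-V/def2-TZVP//B3LYP-D3(BJ)/def2-SVP in the gas phase that comes to -9.5 kcal/mol. The climb itself comes out as a barrier in electronic energy above the complex of the two partners at ωB97M-V/def2-TZVP//B3LYP-D3(BJ)/def2-SVP in the gas phase that comes to 34.3 kcal/mol. As to that height, the blind forecast of 28.0 kcal/mol for the barrier in electronic energy above the complex of the two partners at ωB97M-V/def2-TZVP//B3LYP-D3(BJ)/def2-SVP in the gas phase came out 6.3 kcal/mol too low.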